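`CC(C)C/[CH:5]=[CH:9]/[CH2:7][SiH:1](C)C>>CC(C)C[C@H:5]([CH:9]=[CH2:7])[SiH:1](C)C`

`C[SiH:1](C)[CH2:7]/[CH:9]=[CH:5]/c1ccccc1Cl>>C[SiH:1](C)[C@@H:5](c1ccccc1Cl)[CH:9]=[CH2:7]`

Each of the two reactions drawn here, read from left to right, is a 1,3-silyl shift of an allylsilane.

In both members the reacting frame is one and the same: a dimethylsilyl group, whose silicon Si1 carries two methyl groups and one hydrogen, is bonded to the methylene carbon C7 of a three-carbon chain, and C7 is joined to C9, which is double-bonded to C5. The Si1-C5 bond forms and the Si1-C7 bond breaks, so Si1 ends up at the opposite end of the chain. In the same step C7-C9 rises to a double bond and C9-C5 drops to a single bond. The one group that is changed stands on C5. In the isobutyl member it is an isobutyl group, attached through its methylene carbon; in the 2-chlorophenyl member it is a benzene ring attached directly, with a chlorine atom on the ring carbon next to the point of attachment. C5 is itself a reacting atom, the carbon that takes up the new bond to silicon. Each product is an isomer of its reactant: a terminal vinyl group, C9 double-bonded to the methylene end C7, stands on C5, which also bears Si1, the changed group and one hydrogen, and is drawn as a stereocentre.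

The kind of energy and the level stay the same throughout: electronic energy, at B3LYP-D3(BJ)/def2-SVP; the zero of both barriers is the reactant at its lowest located minimum; both media use one set of geometries, optimised in the gas phase; two barriers that lie 1.0 kcal/mol or less apart count as too close to call.

In the gas phase the calculation gives 51.3 kcal/mol for the isobutyl member and 46.4 kcal/mol for the 2-chlorophenyl member; between the two lies a gap of 4.9 kcal/mol, the 2-chlorophenyl member being the lower.

The isobutyl member comes to a barrier of 50.7 kcal/mol in a conductor-like polarizable continuum model of acetonitrile, the 2-chlorophenyl member to one of 45.1 kcal/mol, a gap of 5.6 kcal/mol with the 2-chlorophenyl member as the lower.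

The change from the gas phase to the conductor-like model of acetonitrile moves the isobutyl member's barrier by -0.6 kcal/mol and the 2-chlorophenyl member's by -1.3 kcal/mol; the 2-chlorophenyl member's barrier less the isobutyl member's makes a gap of -4.9 kcal/mol before the change and of -5.6 kcal/mol after, a move of 0.7 kcal/mol.

Across 245 counted pairs of 186 reactions in this class, a barrier's move has a median size of 1.1 kcal/mol, a gap's move one of 0.3 kcal/mol, and eight of ten gaps move by no more than 0.9 kcal/mol; of the 158 pairs whose gap is called in the gas phase, the order in the conductor-like model of acetonitrile is the same in 152, the reverse in none and too close to call in 6; this pair is among those counted.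

For a further pair of this class, carry the gap over from the gas phase to the conductor-like model of acetonitrile unchanged and allow 0.9 kcal/mol, which covers eight cases of ten; a single barrier is another matter: its median move, 1.1 kcal/mol, is at least twice the gap's, 0.3 kcal/mol; these numbers leave aside how near the continuum model comes to the truth.

This pair's gap moves by 0.7 kcal/mol, within the allowance of 0.9 kcal/mol; and the order stands: the lower barrier is the 2-chlorophenyl member's in the gas phase and in the conductor-like model of acetonitrile.

How often such an estimate holds was counted on some computed cases of the class; for further cases it may hold less often.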